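The bonds to be made in `COC(=O)[N-:5][N+:1](C)=[CH2:2].Fc1cccc([C:3]#[CH:9])c1>>COC(=O)[N:5]1[N:1](C)[CH2:2][C:3](c2cccc(F)c2)=[CH:9]1` are C2-C3 and N5-C9. As drawn, no bond breaks outright: C2-N1 drops to a single bond, and C3-C9 passes from a triple to a double bond. N5 carries the methoxycarbonyl group and the formal negative charge, N1 carries the methyl group and the formal positive charge, and C2 is the methylene end. On the other partner, C3 carries the fluorophenyl ring and C9 carries the terminal hydrogen. The product `COC(=O)N1C=C(c2cccc(F)c2)CN1C` holds a five-membered ring. The step drawn here, read from left to right, is a 1,3-dipolar cycloaddition of an azomethine imine to an alkyne.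

The saddle point and the minima on both sides were optimised at B3LYP-D3(BJ)/def2-SVP, and each of the five other levels is a single point on those structures. How high is the barrier at this saddle point, and how far does the number differ from one level to the next? What reaction energy stands beside it at each level?

Unless something else is named, an energy here is an electronic energy at B3LYP-D3(BJ)/def2-SVP in the gas phase and a barrier is counted from the separated molecules. On this footing the calculation gives a 5.4 kcal/mol barrier at B3LYP-D3(BJ)/def2-SVP in the gas phase, in electronic energy, above the separated molecules. The single points can be taken one functional after another. The first of them yields a 13.6 kcal/mol barrier at B3LYP/6-31G(d)//B3LYP-D3(BJ)/def2-SVP in the gas phase, in electronic energy, above the separated molecules. A change of basis set brings a 9.0 kcal/mol barrier at B3LYP-D3(BJ)/def2-TZVP//B3LYP-D3(BJ)/def2-SVP in the gas phase, in electronic energy, above the separated molecules. The next name in the series comes with a 6.8 kcal/mol barrier at PBE0-D3(BJ)/def2-TZVP//B3LYP-D3(BJ)/def2-SVP in the gas phase, in electronic energy, above the separated molecules. The calculation then arrives at an 8.8 kcal/mol barrier at ωB97M-V/def2-TZVP//B3LYP-D3(BJ)/def2-SVP in the gas phase, in electronic energy, above the separated molecules. The series closes with a 9.6 kcal/mol barrier at ωB97X-D/6-311+G(d,p)//B3LYP-D3(BJ)/def2-SVP in the gas phase, in electronic energy, above the separated molecules.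

Now the step as a whole, from one side of the arrow to the other. The level of the optimisation gives a -66.3 kcal/mol reaction energy at B3LYP-D3(BJ)/def2-SVP in the gas phase, in electronic energy, between the separate, relaxed molecules of the two sides. In the same order as before, the single points begin with a -58.0 kcal/mol reaction energy at B3LYP/6-31G(d)//B3LYP-D3(BJ)/def2-SVP in the gas phase, in electronic energy, between the separate, relaxed molecules of the two sides. Next stands a -57.6 kcal/mol reaction energy at B3LYP-D3(BJ)/def2-TZVP//B3LYP-D3(BJ)/def2-SVP in the gas phase, in electronic energy, between the separate, relaxed molecules of the two sides. The series continues with a -68.1 kcal/mol reaction energy at PBE0-D3(BJ)/def2-TZVP//B3LYP-D3(BJ)/def2-SVP in the gas phase, in electronic energy, between the separate, relaxed molecules of the two sides. It goes on to a -63.9 kcal/mol reaction energy at ωB97M-V/def2-TZVP//B3LYP-D3(BJ)/def2-SVP in the gas phase, in electronic energy, between the separate, relaxed molecules of the two sides. Its last entry is a -65.0 kcal/mol reaction energy at ωB97X-D/6-311+G(d,p)//B3LYP-D3(BJ)/def2-SVP in the gas phase, in electronic energy, between the separate, relaxed molecules of the two sides.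

How far does each single point stand from the barrier at the level of the optimisation? Taking the levels in the same order, set against B3LYP-D3(BJ)/def2-SVP, B3LYP/6-31G(d)//B3LYP-D3(BJ)/def2-SVP raises the barrier, counted from the separated molecules, by 8.2 kcal/mol; both barriers are in electronic energy in the gas phase. Next, set against B3LYP-D3(BJ)/def2-SVP, B3LYP-D3(BJ)/def2-TZVP//B3LYP-D3(BJ)/def2-SVP raises the barrier, counted from the separated molecules, by 3.6 kcal/mol; both barriers are in electronic energy in the gas phase. For the third single point, set against B3LYP-D3(BJ)/def2-SVP, PBE0-D3(BJ)/def2-TZVP//B3LYP-D3(BJ)/def2-SVP raises the barrier, counted from the separated molecules, by 1.4 kcal/mol; both barriers are in electronic energy in the gas phase. For the fourth, set against B3LYP-D3(BJ)/def2-SVP, ωB97M-V/def2-TZVP//B3LYP-D3(BJ)/def2-SVP raises the barrier, counted from the separated molecules, by 3.4 kcal/mol; both barriers are in electronic energy in the gas phase. Finally, set against B3LYP-D3(BJ)/def2-SVP, ωB97X-D/6-311+G(d,p)//B3LYP-D3(BJ)/def2-SVP raises the barrier, counted from the separated molecules, by 4.2 kcal/mol; both barriers are in electronic energy in the gas phase.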